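Study note, drawn structures only for now. The reactant is `COC(=O)C[C@@:1]1(c2ccccc2)[CH2:2][C:3](=O)[O:4]1`: C1 carries a phenyl group and a methylene that leads on to a methyl ester, C2 is an unsubstituted ring methylene, and C3 is the lactone carbonyl carbon, with its carbonyl oxygen outside the ring. The whole step, labels on: `COC(=O)C[C@@:1]1(c2ccccc2)[CH2:2][C:3](=O)[O:4]1>>COC(=O)C[C:1](c1ccccc1)=[O:4].O=[C:3]=[CH2:2]`. The step drawn here, read from left to right, is a [2+2] cycloreversion of a beta-lactone to a ketene and a carbonyl compound.

The left side is one molecule, with a four-membered ring of three carbons and one oxygen. The right side is two molecules. The carbonyl compound is `COC(=O)C[C:1](=[O:4])c1ccccc1`, a phenyl ketone with a methyl ester one methylene away from the ketone carbon; it contains C1 and O4. The ketene is `[CH2:2]=[C:3]=O`; it contains C2 and C3.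

Two bonds break: C2-C1 and O4-C3. These two sit opposite each other in the ring. No atom pair is newly joined on the product side. What is new there is two double bonds. C1-O4 rises to a double bond, the ketone carbonyl of the product. C2-C3 rises to a double bond, the carbon-carbon link of the ketene. C3 ends with two double bonds, one to C2 and one to its carbonyl oxygen. O4 starts as the ring oxygen and ends as the ketone oxygen. C1 is a stereocentre in the reactant, with its configuration drawn; as a ketone carbon on the product side it is a stereocentre no longer.

Both reaction energies are taken between the separate, relaxed molecules of the two sides, the reactant side's energy being taken off the product side's; the class is one in which one molecule becomes two; geometries, harmonic frequencies and energies are all computed at B3LYP-D3(BJ)/def2-SVP in the gas phase. For this step the calculation gives a reaction energy of 27.1 kcal/mol in electronic energy and of 22.4 kcal/mol with zero-point energy: its correction is -4.7 kcal/mol. The correction is a change in zero-point energy, the energy that every vibration keeps even at absolute zero: where one molecule splits, some of its vibrations turn into translation and rotation of the two parts, which takes from the product side's zero-point energy. Across all classes, over 8,144 computed steps in which one molecule becomes two (none larger than 24 non-hydrogen atoms), the corrections have their median at -3.8 kcal/mol; -5.0 kcal/mol to -2.4 kcal/mol holds four in five; for any such step of a class not counted here: take 3.8 kcal/mol off its electronic reaction energy; margin 1.4 kcal/mol. Within the class, over 167 counted steps, the correction has its median at -5.1 kcal/mol; -5.8 kcal/mol to -4.6 kcal/mol holds four of five; the step told here stands inside that range. The class's rule gives a further step's reaction energy with zero-point energy as its electronic reaction energy less 5.1 kcal/mol, give or take 0.7 kcal/mol, as far as that range reaches from the median; a margin here is on the correction alone, not on the reaction energy's own accuracy. This step by the coarser rule: 23.3 kcal/mol, against 22.4 kcal/mol from the calculation, a gap of 0.9 kcal/mol, inside that rule's margin of 1.4 kcal/mol. The class's rule on this step: 27.1 kcal/mol less 5.1 kcal/mol gives 22.0 kcal/mol, 0.4 kcal/mol from the computed 22.4 kcal/mol, inside the class's margin of 0.7 kcal/mol; the nearer estimate is the class's.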